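`C[C:5](C)=[S+:9][O-:7].CC[C:2]#[CH:4]`

Note to self, straight from the drawing. Two methyl groups sit on C5 in `C[C:5](C)=[S+:9][O-:7]`, and in `CC[C:2]#[CH:4]` an ethyl group sits on C2 while C4 carries the terminal hydrogen. On the right stands `CC[C:2]1=[CH:4][O:7][S:9][C:5]1(C)C`. The step drawn here, read from left to right, is a 1,3-dipolar cycloaddition of a sulfine (a thiocarbonyl oxide) to an alkyne. In the sulfine, C5 is double-bonded to S9, with a formal positive charge on S9 and a formal negative charge on O7. The partner is a terminal alkyne with C2-C4 as its triple bond. The right side is one neutral molecule built on a five-membered ring of C2, C4, O7, S9 and C5, with oxygen and sulfur adjacent. Two bonds are new: C5-C2 forms, joining the dimethyl carbon to the ethyl-bearing alkyne carbon, and O7-C4 forms, joining the oxygen to the hydrogen-bearing alkyne carbon. C5-S9 drops to a single bond, and C2-C4 drops to a double bond. Both formal charges are gone. No drawn connection is lost outright, and no atom leaves. For both reaction energies the reactant side's energy is taken off the product side's: a difference between the separate, relaxed molecules of the two sides; everything here is at B3LYP-D3(BJ)/def2-SVP in the gas phase, the geometries and harmonic frequencies too; throughout this class two molecules become one; 298.15 K, every species an ideal gas at 1 atm. In electronic energy the reaction energy is -56.9 kcal/mol, in free energy -39.6 kcal/mol: this step's correction comes to +17.3 kcal/mol. +13.9 kcal/mol is the entropy term by itself: two freely moving molecules have become one, which trades translation and rotation for vibration; beside the entropy term stands +3.4 kcal/mol of zero-point energy and thermal enthalpy. Leaving the class aside and counting all 22,021 computed steps in which two molecules become one, none larger than 28 non-hydrogen atoms, the middle one of the corrections is +18.1 kcal/mol; four in five stay between +16.1 kcal/mol and +19.7 kcal/mol; so a step of no known class is estimated by its electronic reaction energy plus 18.1 kcal/mol, with 2.0 kcal/mol as the margin. The margin is too narrow for some kinds of joining, though, whose correction is only about 15 kcal/mol. Narrowed to this class (679 counted steps) the median correction is +17.8 kcal/mol and four in five fall between +16.3 kcal/mol and +19.2 kcal/mol; the step told here stands inside that range. With the class known, add 17.8 kcal/mol to a further step's electronic reaction energy to get the one in free energy, with a margin of 1.5 kcal/mol (how far that range reaches from its median); neither margin says how accurate a reaction energy is at this level: each measures the spread of the correction. Here the rule by the count of molecules yields -38.8 kcal/mol and the calculation -39.6 kcal/mol: a gap of 0.8 kcal/mol, inside that rule's margin of 2.0 kcal/mol. With the class's median instead, -56.9 kcal/mol plus 17.8 kcal/mol makes -39.1 kcal/mol, 0.5 kcal/mol away from the computed -39.6 kcal/mol, inside the class's margin of 1.5 kcal/mol; here the class's rule comes nearer. A basis as small as def2-SVP describes oxidised sulfur poorly. On the same geometries the more reliable ωB97M-V/def2-TZVP gives this step an electronic reaction energy of -45.5 kcal/mol.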